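`C[C:3]1=[C:4](c2cccc(C#N)c2)[O:6][C:8](=[O:9])[C:1]1=[O:2]`

Bonds to track for this one, O6-C8 and C8-C1, in the step as drawn: `C[C:3]1=[C:4](c2cccc(C#N)c2)[O:6][C:8](=[O:9])[C:1]1=[O:2]>>C[C:3]([C:4](c1cccc(C#N)c1)=[O:6])=[C:1]=[O:2].[C-:8]#[O+:9]`. As drawn, from left to right, this step is a loss of carbon monoxide from a furan-2,3-dione to an alpha-oxoketene.

Start with the reactant, `C[C:3]1=[C:4](c2cccc(C#N)c2)[O:6][C:8](=[O:9])[C:1]1=[O:2]`. It has a five-membered ring made of C1, C3, C4, O6 and C8. Going round it: C8 carries the exocyclic oxygen O9 and stands between O6 and C1; C1 carries the exocyclic oxygen O2 and is joined to C3; C3 is double-bonded to C4; C4 is bonded to O6. The ring therefore holds two neighbouring carbonyl carbons, C8 and C1, and one ring oxygen, O6.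

Two bonds break, O6-C8 and C8-C1. Those are the two ring bonds of C8. C8 leaves with O9 as `[C-]#[O+]`, and what remains of the ring opens into the chain of `CC(=C=O)C(=O)c1cccc(C#N)c1`.

Now the bookkeeping on the remaining bonds. O6 ends up attached to C4 alone: O6-C4 rises to a double bond, giving a ketone carbon at C4. C3-C4 drops to a single bond. C1-C3 rises to a double bond, and C1 is drawn double to O2 on both sides, which gives the ketene unit. C8-O9 is a double bond in the ring carbonyl and a triple bond as drawn in the carbon monoxide, with formal charges on C8 and O9. Every change outside the two breaking bonds is a change of order between atoms already bonded to each other. Tracing the chain in the product: C3 links C1 on one side and C4 on the other, so the skeleton C1, C3, C4 stays intact, with O2 on one end and O6 on the other.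

What the reacting atoms bear: C1 and C8 carry only their carbonyl oxygens and ring neighbours. C3 carries a methyl group and keeps it, so in the product the methyl group stands on the ketene carbon next to C1. C4 carries a phenyl ring with a cyano group meta to the point of attachment, and keeps it, so the product is an aryl ketone at that end.

At B3LYP-D3(BJ)/def2-SVP in the gas phase: electronic energies, counted from the minimum at the reactant end of the path; a bond's progress is the share made of its change in Wiberg bond order between the path's two ends. 34.6 kcal/mol up to the saddle point, +24.3 kcal/mol from end to end of the path. The saddle point in numbers: O6-C8 2.14 Å (bond order 0.20) and C8-C1 2.14 Å (bond order 0.31). At the saddle point the two breaking bonds have come 72% of their way on the mean; its class, 158 steps computed alike, has a median of 69%, with eight of ten from 65% to 74%: this step lies inside that span. Halved at the median of their reaction energies, +18.8 kcal/mol, these steps show a median of 67% at the saddle points of the less uphill half and of 72% in the other half: in this class the bonds have come less far at the saddle points of the less uphill steps; this step is of the more uphill half. Three classes computed alike, in the order of their median reaction energies, each with that median and with the median of how far the bonds have come at its saddle points: a retro-Diels-Alder loss of dinitrogen from the bicyclic adduct of an azine and an alkene, 196 steps: -35.2 kcal/mol, 39%; a transfer of two hydrogens from an amine borane to a carbonyl group, 97 steps: -15.3 kcal/mol, 38%; this step's class, 158 steps: +18.8 kcal/mol, 69%. Over the steps of this step's class the bond in O6-C8's place is the further along at the saddle point in 78 of every 100, the one in C8-C1's place in 0; in 22 the two are level or no call can be made; in this step O6-C8 is the further along. Within 5 points of the median of this step's class: there lie eight of ten or more of its steps, and so much a next step of the class has to allow for; less far the less uphill that next step is. With the geometries unchanged, a better level, ωB97M-V/def2-TZVP, gives this step a reaction energy of +16.1 kcal/mol. At ωB97M-V/def2-TZVP the median reaction energy for this step's class would be about +12 kcal/mol in place of +18.8 kcal/mol.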